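`COC[C@H:8]([CH:2]=[CH2:1])[O:7][C:5]#[N:3]>>COC/[CH:8]=[CH:2]/[CH2:1][N:3]=[C:5]=[O:7]`

`c1ccc([C@H:8]([CH:2]=[CH2:1])[O:7][C:5]#[N:3])cc1>>c1ccc(/[CH:8]=[CH:2]/[CH2:1][N:3]=[C:5]=[O:7])cc1`

The pair shown is made of two reactions of a single class: each time, from left to right as drawn, a [3,3]-sigmatropic rearrangement of an allylic cyanate or thiocyanate to an isocyanate or isothiocyanate.

One group is the single change between the two structures: C8 carries a methoxymethyl group in the methoxymethyl member and a phenyl group in the phenyl member. Left-hand side, both members: an allylic cyanate, its atoms strung in the order C1, C2, C8, O7, C5, N3, with C1 as the terminal methylene carbon and C8 as a stereocentre. Right-hand side, both members: an isocyanate, now strung O7, C5, N3, C1, C2, C8, with a trans alkene at the far end of the chain. Bond changes, the same for both members: N3-C1 forms, and O7-C8 breaks. C5-O7 rises to a double bond. C8-C2 rises to a double bond. C2-C1 drops to a single bond. N3-C5 is triple as drawn on the left-hand side and double on the right-hand side. The varied group stands on C8 on both sides, directly on an atom whose bonds change. In the phenyl member a ring carbon is the atom attached to C8. In the methoxymethyl member the attached atom is the methylene carbon, with the methoxy oxygen one atom out.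

The reaction energies compared are electronic ones, for the gas phase; both reaction energies are defined alike: the difference between the reactant and the product, each at its lowest located minimum, with the left-hand side subtracted; the four numbers rest on the structures optimised at B3LYP-D3(BJ)/def2-SVP; a difference of 1.0 kcal/mol or less is too close to call; above that, the lower reaction energy is the more negative or less positive one.

The methoxymethyl member has a reaction energy of -30.4 kcal/mol at B3LYP-D3(BJ)/def2-SVP, the phenyl member one of -34.7 kcal/mol, so that the phenyl member lies 4.3 kcal/mol lower.

At B3LYP-D3(BJ)/def2-TZVP the reaction energy of the methoxymethyl member is -28.8 kcal/mol and that of the phenyl member -32.2 kcal/mol; the phenyl member's reaction energy is the lower of the two, by 3.4 kcal/mol.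

Run the phenyl member's reaction forwards and the methoxymethyl member's backwards, on paper: the energy of that exchange is the phenyl member's reaction energy less the methoxymethyl member's.

Putting B3LYP-D3(BJ)/def2-TZVP in place of B3LYP-D3(BJ)/def2-SVP shifts the methoxymethyl member's reaction energy by +1.6 kcal/mol and the phenyl member's by +2.5 kcal/mol; the difference between the two changes by 0.9 kcal/mol, from -4.3 kcal/mol to -3.4 kcal/mol.

In this class, where 212 pairs of 155 reactions are counted, a reaction energy shifts by 2.3 kcal/mol in the median, a difference by 0.4 kcal/mol (sizes only); eight in ten differences change by 0.8 kcal/mol at most; a lower member is named at B3LYP-D3(BJ)/def2-SVP in 153 pairs; at B3LYP-D3(BJ)/def2-TZVP that member stays lower in 146, gives way in none, and the call is too close in 7; this pair was itself counted for the class.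

For one more pair from the class, take the difference at B3LYP-D3(BJ)/def2-TZVP to be its value at B3LYP-D3(BJ)/def2-SVP: within 0.8 kcal/mol of that value eight times out of ten; the lower member stays the lower in 146 of 153 pairs that can be ranked; for a single reaction energy the median shift is 2.3 kcal/mol: at least twice a difference's 0.4 kcal/mol; agreement between the two settings is counted; the accuracy of either level is a separate matter.

This pair's own difference changes by 0.9 kcal/mol between the two settings, outside the rule's 0.8 kcal/mol; and the phenyl member keeps the lower reaction energy from B3LYP-D3(BJ)/def2-SVP to B3LYP-D3(BJ)/def2-TZVP.

How often such an estimate holds was counted on some computed cases of the class; for further cases it may hold less often.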